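Bonds to make and break in `COc1cccc([C:7](=[O:4])[CH:1]=[C:2]=[O:6])c1.C[C:5]#[CH:8]>>COc1cccc(-[c:7]2[o:4][c:5](C)[cH:8][c:2](=[O:6])[cH:1]2)c1`: O4-C5 and C2-C8 form, no bond breaks outright, and the other changes are changes of bond order. As drawn, from left to right, this step is a [4+2] cycloaddition of an alpha-oxoketene with an alkyne to a 4H-pyran-4-one.

Start with the ketene molecule and walk along its chain. C7 is a ketone carbon: it carries O4 as its carbonyl oxygen and also the aryl ring, a benzene ring with a methoxy group meta to the point where C7 is attached. C1 is the next atom along, with one hydrogen on it, single-bonded to C7 and double-bonded to C2. C2 is the ketene carbon, with double bonds to C1 on one side and to O6 on the other, and it has no hydrogen. The four atoms O4, C7, C1 and C2 form the chain that reacts, with O4 and C2 as its two ends.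

The alkyne is propyne. Its triple bond joins C5 and C8: C5 is the internal carbon and carries the methyl group, and C8 is the terminal carbon and carries one hydrogen.

The alkyne has two different ends. O4 bonds to C5, the methyl-bearing carbon, and C2 bonds to C8, the hydrogen-bearing carbon. In the same step, O4-C7 drops to a single bond, C7-C1 rises to a double bond, C1-C2 drops to a single bond, and C5-C8 drops from a triple to a double bond.

New in the product: a six-membered ring with O4 as its ring oxygen and O6 as a carbonyl oxygen on C2, the aryl ring on C7 and the methyl group on C5.

Gas phase, electronic energies, barriers from the separated molecules; the geometries come from B3LYP-D3(BJ)/def2-SVP. Between B3LYP/def2-SVP and B3LYP-D3(BJ)/def2-SVP this step's barrier moves by -5.5 kcal/mol: from 18.1 kcal/mol to 12.6 kcal/mol. The class's own record, 47 steps computed alike: a median move of -5.9 kcal/mol, eight of ten from -7.9 kcal/mol to -5.5 kcal/mol: this step lies at the upper edge of that span. Add the class's median to a barrier at B3LYP/def2-SVP: in eight of ten or more of these steps the sum lay within 2.0 kcal/mol of the barrier at B3LYP-D3(BJ)/def2-SVP; on a next step of the class allow for as much. For this step the sum is 12.2 kcal/mol and the barrier at B3LYP-D3(BJ)/def2-SVP 12.6 kcal/mol: 0.4 kcal/mol apart, within the allowance. This step's barrier is better taken from ωB97M-V/def2-TZVP, which on the same geometries gives 20.4 kcal/mol.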